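`COC/[N:3]=[C:4](\C)[O:6][C:8](C)=O`

N3 carries a methoxymethyl group and is double-bonded to C4. C4 carries a methyl group and O6. O6 is bonded to C8, and C8 carries a methyl group and a carbonyl oxygen. The step as drawn is `COC/[N:3]=[C:4](\C)[O:6][C:8](C)=O>>COC[N:3]([C:4](C)=[O:6])[C:8](C)=O`.

The step drawn here, read from left to right, is a Mumm rearrangement.

What is each molecule? The reactant, `COC/[N:3]=[C:4](\C)[O:6][C:8](C)=O`, is an open chain with an acetyl group on O6. The product, `COC[N:3]([C:4](C)=[O:6])[C:8](C)=O`, is an imide, also an open chain and an isomer of the reactant. Its nitrogen N3 is bonded to three carbons: the methylene carbon of the methoxymethyl group, C4 and C8. C4 and C8 are now the carbonyl carbons of two acetyl groups on that one nitrogen.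

Which bonds are new, and which are gone? N3-C8 forms and O6-C8 breaks, so C8 passes from O6 to N3. C4-O6 rises to a double bond, and C4-N3 drops to a single bond.

What stands at the reacting atoms on the product side? O6 is a carbonyl oxygen on C4, bonded to no second atom. C8 has nitrogen as its single-bonded neighbour in place of oxygen.

All energies are electronic energies in the gas phase; one set of geometries, optimised at B3LYP-D3(BJ)/def2-SVP, serves both levels; by reaction energy is meant the difference between the reactant and the product, each at its lowest located minimum. For this step the calculation gives a reaction energy of -18.8 kcal/mol at B3LYP/def2-SVP and of -20.4 kcal/mol at B3LYP-D3(BJ)/def2-SVP: a shift of -1.6 kcal/mol. In this class, with 147 steps counted, the same change of level shifts the reaction energy by -2.5 kcal/mol in the median, by -3.3 kcal/mol to -1.1 kcal/mol in eight of ten; among those counted, this step lies inside that span. For a further step in this class, take 2.5 kcal/mol off the value at B3LYP/def2-SVP, and the result estimates that step's reaction energy at B3LYP-D3(BJ)/def2-SVP, give or take 1.4 kcal/mol, that span's farthest reach from its median; the margin tells how well the one level can stand in for the other in this class, not how accurate either is. Applied to this step, the rule turns -18.8 kcal/mol into -21.3 kcal/mol (less 2.5 kcal/mol); at B3LYP-D3(BJ)/def2-SVP the calculation gives -20.4 kcal/mol, 0.9 kcal/mol away, inside the margin.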